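`C[N+:3]([B-:6](F)(F)[CH2:5][C:8](c1cccc(C#N)c1)=[CH2:4])=[CH2:7]`

Both reactions share one skeleton and one set of bond changes. B6 carries two fluorine atoms, N3 and C5. N3 carries a methyl group and a double bond to C7, with a formal positive charge on N3 and a formal negative charge on B6. C5 is joined to C8, and C8 is doubly bonded to C4. For the 3-cyanophenyl member the step is drawn as `C[N+:3]([B-:6](F)(F)[CH2:5][C:8](c1cccc(C#N)c1)=[CH2:4])=[CH2:7]>>C[N:3]([B:6](F)F)[CH2:7][CH2:4][C:8](c1cccc(C#N)c1)=[CH2:5]`. The 2-chlorophenyl member starts from `C=C(C[B-](F)(F)[N+](=C)C)c1ccccc1Cl` and runs over the same labelled atoms.

In each reaction C4-C7 forms and C5-B6 breaks. C4-C8 drops to a single bond, C8-C5 gains double-bond character, and N3-C7 drops to a single bond. Counting along the chain from C4 through C8, C5, B6 and N3 to C7 gives six atoms.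

The one change is the aryl group on C8. C8 keeps its three neighbours as drawn, and it stands next to C4, an end of the forming bond, and next to C5, an end of the breaking one. What does exchanging this group do to the barrier? Does anything differ at the bonds on either side of C8?

The setting, unless another is named: electronic energy, ωB97M-V/def2-TZVP//B3LYP-D3(BJ)/def2-SVP, the gas phase, with a barrier measured from the reactant at its lowest located minimum. Between the two reactions, from the 3-cyanophenyl member to the 2-chlorophenyl member the barrier in electronic energy above the reactant at its lowest located minimum at ωB97M-V/def2-TZVP//B3LYP-D3(BJ)/def2-SVP in the gas phase goes up by 1.4 kcal/mol, from 8.9 kcal/mol to 10.3 kcal/mol.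

For the saddle points, bond orders are Wiberg bond orders in the IAO basis and charges are IAO charges, at B3LYP-D3(BJ)/def2-SVP. Which bond has come further in each member, the one at C4 or the one at C5? At the transition state of the 3-cyanophenyl member, C4-C7 is further along than C5-B6. For the second partner, at the transition state of the 2-chlorophenyl member, C5-B6 is less advanced than C4-C7. How do the two members compare, bond by bond and atom by atom? The two members are about the same in the share of its change in bond order that C4-C7 has made, the share of its change in bond order that C5-B6 has made, the charge on C4, the charge on C5, the charge on B6 and the charge on C7, all at the transition state. And where on the path does the saddle point lie? The transition state is early in both members.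

The step ends at a structure such as `[CH2:5]=[C:8]([CH2:4][CH2:7][N:3](C)[B:6](F)F)c1cccc(C#N)c1`, with N3 and B6 formally neutral and the double bond now between C8 and C5. For this end point, the reaction energy in electronic energy between the reactant and the product, each at its lowest located minimum at ωB97M-V/def2-TZVP//B3LYP-D3(BJ)/def2-SVP in the gas phase for the 3-cyanophenyl member, -23.8 kcal/mol, and that for the 2-chlorophenyl member, -24.5 kcal/mol, are about the same.

Back at the barrier, the barrier in electronic energy above the reactant at its lowest located minimum at B3LYP-D3(BJ)/def2-SVP in the gas phase for the 3-cyanophenyl member, 4.7 kcal/mol, is lower than that for the 2-chlorophenyl member, 6.2 kcal/mol.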